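The ring in which the bonds change can be read off the step `N#C[C:1]#[N+:3][O-:9].Cc1ccc(S(=O)(=O)[C:8]#[N:2])cc1>>Cc1ccc(S(=O)(=O)[c:8]2[o:9][n:3][c:1](C#N)[n:2]2)cc1`: it holds five atoms, C1, N3, O9, C8 and N2. As drawn, from left to right, this step is a 1,3-dipolar cycloaddition of a nitrile oxide to a cyano group. Partner A is `N#C[C:1]#[N+:3][O-:9]`, which bears C1, N3 and O9, and partner B is `Cc1ccc(S(=O)(=O)[C:8]#[N:2])cc1`, which bears N2 and C8. In partner A, N3 carries the formal positive charge and O9 the formal negative charge, and C1 bears a cyano group of its own. In partner B, C8 bears the sulfonyl group, and the sulfur of that group is joined to a benzene ring with a methyl group opposite. Both substituents stay in place through the step. Two bonds must form, C1-N2 and O9-C8. In the product, C8 stands between O9 and N2, and C1 stands between N3 and N2. C1-N3, N3-O9 and N2-C8 remain in the ring, drawn differently on the two sides of the reaction.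

Is there an intermediate on the way to the ring, with one new bond in place and the other still open? The path has a single stage, and its saddle point has a single imaginary frequency of 424i cm-1. How long are the new bonds at that point? The optimised structure has C1-N2 at 2.03 Å and O9-C8 at 2.23 Å at the transition state. The finished ring, for comparison, has C1-N2 measuring 1.38 Å at the product end of the path and O9-C8 measuring 1.34 Å.

How far has each new bond come in terms of bonding? The bond orders are of Wiberg's kind, in the IAO basis and the charges are IAO charges, at B3LYP-D3(BJ)/def2-SVP. In this measure, C1-N2 has made 26% of its change in bond order at the transition state, and O9-C8 has made 18% of its change in bond order. Along the path O9-C8 lags behind C1-N2. What of the bonds already present in the ring? They show N3-O9 with a bond order of 1.43 at the transition state, C1-N3 with a bond order of 2.00 and N2-C8 with a bond order of 2.61. Where between the two ends does this saddle point lie? On average the two forming bonds stand at 22% of their change in bond order, and the transition state is early.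

Which pairing of frontier orbitals across the two partners lies closer in energy? The gap from the HOMO of partner B to the LUMO of partner A at B3LYP-D3(BJ)/def2-SVP, 5.6 eV, is smaller than the gap from the HOMO of partner A to the LUMO of partner B at B3LYP-D3(BJ)/def2-SVP, 6.3 eV.

How high is the climb to the saddle point, and where does the step end? Unless something else is named, barriers are counted from the complex of the two partners and given in electronic energy, in the gas phase, at ωB97X-D/def2-TZVP//B3LYP-D3(BJ)/def2-SVP. The calculation gives a barrier that comes to 21.3 kcal/mol in electronic energy above the complex of the two partners at ωB97X-D/def2-TZVP//B3LYP-D3(BJ)/def2-SVP in the gas phase. The step closes with a -51.1 kcal/mol reaction energy in electronic energy between the minima at the two ends of the path at ωB97X-D/def2-TZVP//B3LYP-D3(BJ)/def2-SVP in the gas phase.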